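`CO[c:3]1nc[cH:2][n:4][n:5]1.CC(C)C[C:7]#[CH:6]`

We have two bonds to make on this board, C3-C6 and C2-C7, and two to break, C3-N5 and N4-C2: `CO[c:3]1nc[cH:2][n:4][n:5]1.CC(C)C[C:7]#[CH:6]>>CO[c:3]1nc[cH:2][c:7](CC(C)C)[cH:6]1.[N:4]#[N:5]`. Let us read the partners slowly. The left partner, `CO[c:3]1nc[cH:2][n:4][n:5]1`, is a six-membered ring with three nitrogen atoms. The methoxy group stands on C3. C3 is bonded to N5, N5 to N4, and N4 to C2. The other partner, `[CH:6]#[C:7]CC(C)C`, is a terminal alkyne: C6 carries the hydrogen and C7 carries the branched alkyl chain. Once C6 is bonded to C3 and C7 to C2, the two alkyne carbons occupy the ring places of N5 and N4. N4 and N5 stay bonded to each other and leave as dinitrogen. The new ring is again six-membered and holds one nitrogen atom.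

The step drawn here, read from left to right, is a Diels-Alder reaction of a triazine or pyridazine with an alkyne in which dinitrogen leaves in the same kinetic step. From the saddle point the path followed at this level leads down to the aromatic ring and dinitrogen and passes the bicyclic adduct's geometry without stopping at a minimum.

Before we write any heights, we fix the terms: unless something else is named, an energy here is an electronic energy at B3LYP-D3(BJ)/def2-SVP in the gas phase and a barrier is counted from the complex of the two partners. For the bonds we use one measure: by bond order is meant the Wiberg bond order in the IAO basis. Now we walk the path from the reactant end.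

Where does the transition state lie? The transition state lies at 16% of the stretch of the path in which the bonds change. And how high does it stand? The calculation gives a barrier of 28.4 kcal/mol above the complex of the two partners, in electronic energy at B3LYP-D3(BJ)/def2-SVP in the gas phase. Beside it we write a barrier of 30.1 kcal/mol above the complex of the two partners, in electronic energy at ωB97M-V/def2-TZVP//B3LYP-D3(BJ)/def2-SVP in the gas phase. How far have the four changing bonds come at that saddle point? Early or late is judged here by the bond orders: on average the four forming and breaking bonds have come 21% of their way at the transition state (early under 40%, late over 60%), which makes it early; the place on the way, in per cent of the stretch, is a second measure.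

Let us put our fingers on C3 and C2, the two ring carbons taking up C6 and C7: in the calculation, 25% into the stretch of the path in which the bonds change, the electronic energy at B3LYP-D3(BJ)/def2-SVP in the gas phase stands at 21.9 kcal/mol above the complex of the two partners; C3-C6 is 1.92 Å long (bond order 0.62), C2-C7 is 1.94 Å long (0.62), C3-N5 is 1.43 Å long (1.04), N4-C2 is 1.43 Å long (1.10).

Do C3-C6 and C2-C7 move as a pair, or does one of them go first? Along the path C3-C6 and C2-C7 change together. And the two bonds to the nitrogens, C3-N5 and N4-C2? Along the path N4-C2 and C3-N5 change together. Do the new bonds and the breaking bonds change together, or one pair after the other? Along the path C3-N5 lags behind C3-C6. In numbers, C3-C6 reaches half of its change at 27% of the stretch of the path in which the bonds change, and C3-N5 reaches half of its change at 69% of that stretch. The path runs in two stages through a single transition state, with no minimum between them.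

Now we return to N4 and N5 and read C3-N5 and N4-C2 once more on the computed path: 98% into the stretch of the path in which the bonds change, the electronic energy at B3LYP-D3(BJ)/def2-SVP in the gas phase stands at 51.4 kcal/mol below the complex of the two partners; C3-C6 is 1.43 Å long (bond order 1.26), C2-C7 is 1.42 Å long (1.30), C3-N5 is 2.22 Å long (0.10), N4-C2 is 2.26 Å long (0.11).

From the point at 98% of that stretch the energy has 44.5 kcal/mol yet to fall to the minimum at the product end of the path. The whole step has a reaction energy of -95.9 kcal/mol between the minima at the two ends of the path, in electronic energy at B3LYP-D3(BJ)/def2-SVP in the gas phase.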